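Exam question: what changes at the reacting atoms of the step `C[BH-:1](C)[N+:9](C(F)(F)F)=[CH2:6]>>C[B:1](C)[N:9](C(F)(F)F)[CH3:6]`, and what barrier does the calculation give for it? Two methyl groups and the hydrogen H1 sit on the boron B1, and the nitrogen N9, bonded to B1, also bears a trifluoromethyl group and the methylene carbon C6. The step drawn here, read from left to right, is a hydride shift from boron to carbon in the Lewis adduct of a borane and an imine. The step starts from the Lewis adduct of the borane and the imine, and the B-N bond stays; the saddle point and the path are computed here for that adduct alone, in the gas phase. The reactant carries a formal negative charge on B1 and a formal positive charge on N9. C6 bears two hydrogens and is double-bonded to N9. The B1-H1 bond breaks and the new H1-C6 bond forms, and C6-N9 drops to a single bond. In the product C6 is a methyl carbon, B1 has three bonds, and B1 and N9 carry no formal charge. Barriers are told in electronic energy, at B3LYP-D3(BJ)/def2-SVP; the geometries are those optimised in the gas phase, and a solvent model enters by single-point energies on them; a barrier is counted from the reactant at its lowest located minimum. This step's barrier stands at 18.4 kcal/mol in the gas phase and at 20.0 kcal/mol in a conductor-like polarizable continuum model of toluene; the shift with the change of medium is +1.6 kcal/mol. Across the 108 steps counted in this class, the shift of the barrier has +1.4 kcal/mol as its median and +1.0 kcal/mol to +1.8 kcal/mol as the span of eight in ten; this step is one of the counted; it lies within that span. With a further step of the class in view, add 1.4 kcal/mol to its barrier in the gas phase to estimate the one in the conductor-like model of toluene; that estimate has a margin of 0.4 kcal/mol (so far does the span reach from its median); the margin tells how well the one medium's barrier can stand in for the other's, nothing on the continuum model's accuracy. Worked through for this step, 18.4 kcal/mol plus 1.4 kcal/mol equals 19.8 kcal/mol; the calculation in the conductor-like model of toluene gives 20.0 kcal/mol; the two lie 0.2 kcal/mol apart, inside the margin; the barrier in the gas phase, left as it is, lies 1.6 kcal/mol from the value computed in the conductor-like model of toluene.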